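Notes on the drawn structures: `C=C(C)CC[C@]1(C)C2=CCC[C@](C)(C[C@H](c3ccoc3)[OH:1])[C@H]2CC[C@H]1C.CN(C)c1cc[n+:9]([C:5](C)=O)cc1.CC(C)C(=O)[O-:2]>>C=C(C)CC[C@]1(C)C2=CCC[C@](C)(C[C@H](c3ccoc3)[O:1][C:5](C)=O)[C@H]2CC[C@H]1C.CC(C)C(=O)[OH:2].CN(C)c1cc[n:9]cc1`. On the left, the substrate carries a secondary hydroxyl group, O1 with its hydrogen H1, on a carbon that also bears a furan ring. The acetyl dimethylaminopyridinium has its acetyl carbon C5 on the ring nitrogen N9, which carries the formal positive charge, and the dimethylamino group stands opposite N9 in the ring. The isobutyrate carries the formal negative charge on O2. On the right stand the acetate ester of the substrate, isobutyric acid and the neutral pyridine. O1-C5 forms and H1-O2 forms, while C5-N9 breaks and O1-H1 breaks. The furan ring and the carbon skeleton are drawn the same on both sides.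

The step is an acyl transfer from an acyl pyridinium ion to an alcohol, with a carboxylate taking the proton.

The forecaster had the drawings, the changing bonds, the method and what was asked, but no number. The forecaster pictured a tight ion pair in the gas phase and expected its attraction to cost something to reorganise. The forecaster reasoned that the acetyl dimethylaminopyridinium should be a very strong electrophile. It expected the dimethylamino group to temper that only in part. The forecaster thought the isobutyrate would be strongly basic in the gas phase. It reasoned that O1 should become strongly nucleophilic on approaching C5. The forecaster judged that a clearly downhill step with its charges neutralised would favour a lower barrier. It expected the secondary carbinol to add some cost and to remain accessible. For the proton, the forecaster expected H1 to run ahead of the heavy atoms and sit mostly on O2. The forecaster expected C5-N9 to be clearly stretched as C5 pyramidalised, since it judged the pyridine an excellent leaving group.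

The neural network potential OrbMol v2 yielded both energies and geometries. The potential was built to copy ωB97M-V with def2-TZVPD. Every electronic energy carries a correction from a small network trained on like steps at the potential's target DFT level. For the energies, barriers are counted from the path's first minimum, as gas-phase electronic energy; in that minimum the molecules lie together as a single complex.

The step as drawn has an energy change of -17.3 kcal/mol between the two end minima, the products staying together as one complex. For the climb, the computation shows a barrier of 9.3 kcal/mol. The blind forecast of 9.0 kcal/mol for the barrier proved 0.3 kcal/mol too low. The start is one located arrangement of the partners, in one conformer, which need not be the lowest.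

Now the geometry, beginning with the oxygen attacking C5. The optimised structures have O1-C5 at 1.91 Å in the transition structure and O1-C5 at 1.36 Å at the product end. Bond orders are Wiberg values, taken from GFN2-xTB. Around C5 there is an O1-C5 bond order of 0.37 in the transition state beside a C5-N9 bond order of 0.82. Around H1 there is an H1-O2 bond order of 0.32 beside an O1-H1 bond order of 0.51.

On to the proton. For the bond that H1 leaves, the structures have O1-H1 of length 1.00 Å at the path's reactant end and O1-H1 at 1.14 Å in the transition structure. For its partner on the isobutyrate side, they have an H1-O2 length of 0.98 Å at the product end and H1-O2 at 1.29 Å in the transition state. The forecast of 1.10 Å for H1-O2 was 0.19 Å too short.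

Last item, the link between the acetyl carbon and the ring nitrogen. Here the computation yields C5-N9 measuring 1.45 Å at the reactant end of the path and C5-N9 at 1.53 Å at the saddle. The guess of 1.80 Å for C5-N9 lay 0.27 Å too long. Zero-point energy is not part of the electronic energies, and a hydrogen moves in this step. The path ends with the pyridine off the carbon, and a shallow adduct in between cannot be ruled out at the reference level.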